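Notes on this step: `c12c(nc(-c3ccc(OC)cc3)n1C(/[CH:8]=[CH:5]/c1ccccc1)=O)cccc2.[CH:9]1=[CH:4]C[CH:3]=[CH:6]1>>c1ccccc1[C@@H:5]1[C@H:8]([C@H:4]2[CH:9]=[CH:6][C@@H:3]1C2)C(n1c(nc2c1cccc2)-c1ccc(cc1)OC)=O`.

The forecaster thought both new bonds would form in one concerted event at a single transition state. The forecaster thought the acyl group on the ring nitrogen would be the activating feature. It reasoned that the nitrogen lone pair would be partly tied up in the azole, so the carbonyl should withdraw electrons more strongly than an ordinary amide. That should lower the acceptor orbital of the alkene and put its largest coefficient on C5. The forecaster expected electron flow from the diene to favour early bonding at C5. It expected developing negative charge to be delocalised from C8 into the carbonyl. The forecaster concluded that C5-C3 would be shorter than C8-C4 at the saddle. The forecaster argued that the phenyl group on C5 would moderate that gap by donating some electron density. A moderate gap would be the outcome, in the forecaster's view, and a strongly stepwise look should be absent.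

For the barrier, the forecaster reasoned that conjugation of the phenyl group with the alkene would be partly lost, which should raise it. The forecaster assumed there would be no added polarisation of the carbonyl in the gas phase. It reasoned that losing the attraction between the bound partners would add to the barrier. The activated acyl group should take a little back.

The drawing shows a Diels-Alder reaction.

In the reactants C8-C5, C3-C6 and C9-C4 are double bonds and C6-C9 is single. In the product C8-C5, C3-C6 and C9-C4 are single, C6-C9 is double, and C5-C3 and C8-C4 are new bonds.

Both geometries and energies rest on a neural network potential, OrbMol v2. The potential imitates ωB97M-V with def2-TZVPD. Geometries and energies both carry a correction from a small network taught on related steps at the potential's target DFT level.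

The zero is the complex of both partners, with gas-phase electronic energy.

The step has an activation barrier of 18.4 kcal/mol. One conformer and arrangement of the partners was followed, and a lower one is not ruled out.

The blind guess of 20.0 kcal/mol for the barrier lay 1.6 kcal/mol too high.

For the whole step the computation yields a reaction energy of -18.3 kcal/mol, between the minima at either end.

Now the bonds themselves. GFN2-xTB yielded charges and Wiberg bond orders.

The two new bonds show a C5-C3 bond order of 0.37 at the transition state and a C8-C4 bond order of 0.25. The alkene bond of the substrate stands at a C8-C5 bond order of 1.40. The ring of the cyclopentadiene holds a C3-C6 bond order of 1.43, a C6-C9 bond order of 1.40 and a C9-C4 bond order of 1.49.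

For comparison, the product side has C5-C3 measuring 1.57 Å in the path's last minimum and C8-C4 measuring 1.57 Å at the path's product end.

The optimised saddle point has a C5-C3 separation of 2.11 Å at the transition state.

The guess of 2.12 Å for C5-C3 was 0.01 Å too long.

On the carbonyl side, the same structure has C8-C4 measuring 2.31 Å in the transition structure.

The forecast of 2.33 Å for C8-C4 proved 0.02 Å too long. The carbonyl group on the alkene lies under the diene (endo), and the other approach is not told here.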